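Notes for later. Start with the drawing: `FC(F)(F)[C:3]#[N+:8][S-:7].C[N:4]=[CH2:1]>>C[N:4]1[S:7][N:8]=[C:3](C(F)(F)F)[CH2:1]1`. The trifluoromethyl group sits on C3, and N8 stands next to C3, with S7 at the end of the chain. N8 carries the formal positive charge and S7 the formal negative one. In the other partner, a methyl group sits on N4 and C1 is a methylene end. Two bonds form: C3-C1 and S7-N4. C1-N4 drops to a single bond. C3-N8 is drawn triple on the left and double on the right. The product is drawn with a five-membered ring.

The step drawn here, read from left to right, is a 1,3-dipolar cycloaddition of a nitrile sulfide to an imine. This way round is one of two ways in which these two partners could add; calculation alone does not settle which way such partners take in an experiment.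

How high is the barrier of this step? One saddle point carries several numbers, so which one is meant when someone says "the barrier"? How far does the number move with the kind of energy, with the level, with the surrounding medium?

Fix the convention: the setting, unless another is named: electronic energy, ωB97M-V/def2-TZVP//B3LYP-D3(BJ)/def2-SVP, the gas phase, with a barrier measured from the separated molecules. The step has a barrier of 10.5 kcal/mol in electronic energy above the separated molecules at ωB97M-V/def2-TZVP//B3LYP-D3(BJ)/def2-SVP in the gas phase.

Now go through the kinds of energy, one at a time. With the zero-point term included, the saddle point stands at a barrier of 11.6 kcal/mol in electronic energy with zero-point energy above the separated molecules at ωB97M-V/def2-TZVP//B3LYP-D3(BJ)/def2-SVP in the gas phase. Next comes a barrier of 11.0 kcal/mol in enthalpy above the separated molecules at ωB97M-V/def2-TZVP//B3LYP-D3(BJ)/def2-SVP in the gas phase. Seen as a shift, going from electronic energy to enthalpy at B3LYP-D3(BJ)/def2-SVP in the gas phase moves the barrier, counted from the separated molecules, by 0.5 kcal/mol: the two values count as about the same.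

Free energy is the next kind. The harmonic treatment shows a barrier of 23.0 kcal/mol in free energy (harmonic, 1 atm) above the separated molecules at ωB97M-V/def2-TZVP//B3LYP-D3(BJ)/def2-SVP in the gas phase. Seen as a shift, going from electronic energy to free energy (harmonic, 1 atm) at B3LYP-D3(BJ)/def2-SVP in the gas phase raises the barrier, counted from the separated molecules, by 12.5 kcal/mol. With the low modes treated after Grimme, the step shows a barrier of 23.3 kcal/mol in free energy (low modes after Grimme, 1 atm) above the separated molecules at ωB97M-V/def2-TZVP//B3LYP-D3(BJ)/def2-SVP in the gas phase.

For dissolved molecules, the standard state is the fixed reference concentration at which every species is counted. On that footing, the harmonic treatment shows a barrier of 21.1 kcal/mol in free energy (harmonic, 1 M) above the separated molecules at ωB97M-V/def2-TZVP//B3LYP-D3(BJ)/def2-SVP in the gas phase. The Grimme treatment shows a barrier of 21.4 kcal/mol in free energy (low modes after Grimme, 1 M) above the separated molecules at ωB97M-V/def2-TZVP//B3LYP-D3(BJ)/def2-SVP in the gas phase. Seen as a shift, going from electronic energy to free energy (low modes after Grimme, 1 M) at B3LYP-D3(BJ)/def2-SVP in the gas phase raises the barrier, counted from the separated molecules, by 10.9 kcal/mol.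

What happens if the geometries stay put and only the method for the energy changes? One set of structures, the saddle point and the minima on both sides as optimised at B3LYP-D3(BJ)/def2-SVP, gives a barrier in electronic energy above the separated molecules in the gas phase of 5.7 kcal/mol at B3LYP-D3(BJ)/def2-SVP, 10.1 kcal/mol at M06-2X/6-311+G(d,p), 10.8 kcal/mol at ωB97X-D/6-311+G(d,p) and 10.5 kcal/mol at ωB97M-V/def2-TZVP. Set against the geometry's own level, going from B3LYP-D3(BJ)/def2-SVP to M06-2X/6-311+G(d,p)//B3LYP-D3(BJ)/def2-SVP, in electronic energy in the gas phase, raises the barrier, counted from the separated molecules, by 4.4 kcal/mol. Likewise, going from B3LYP-D3(BJ)/def2-SVP to ωB97X-D/6-311+G(d,p)//B3LYP-D3(BJ)/def2-SVP, in electronic energy in the gas phase, raises the barrier, counted from the separated molecules, by 5.1 kcal/mol.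

And with a continuum around the molecules? Going from the gas phase to a conductor-like polarizable continuum model of acetonitrile at B3LYP-D3(BJ)/def2-SVP, in electronic energy, raises the barrier, counted from the separated molecules, by 1.1 kcal/mol. With the second model of that solvent, going from the gas phase to the SMD (solvation model based on density) continuum model of acetonitrile at B3LYP-D3(BJ)/def2-SVP, in electronic energy, moves the barrier, counted from the separated molecules, by 0.9 kcal/mol: the two values count as about the same. Turning to the other solvent, going from the gas phase to a conductor-like polarizable continuum model of toluene at B3LYP-D3(BJ)/def2-SVP, in electronic energy, moves the barrier, counted from the separated molecules, by 0.6 kcal/mol: the two values count as about the same. Its second model completes the set: going from the gas phase to the SMD (solvation model based on density) continuum model of toluene at B3LYP-D3(BJ)/def2-SVP, in electronic energy, moves the barrier, counted from the separated molecules, by 0.9 kcal/mol: the two values count as about the same.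

Last, where does the step lead? The step closes with a reaction energy of -44.1 kcal/mol in electronic energy between the minima at the two ends of the path at ωB97M-V/def2-TZVP//B3LYP-D3(BJ)/def2-SVP in the gas phase. The step also shows a reaction energy of -30.8 kcal/mol in electronic energy between the minima at the two ends of the path at B3LYP-D3(BJ)/def2-SVP in the gas phase.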